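Here is today's board: `C/[CH:10]=[CH:9]\[C:8](O)=[C:13](\N)O>>C[C@H:10]1[CH:9]=[C:8](O)[C@:13]1(N)O` and, below it, `C[CH2:2]/[CH:6]=[CH:12]\[N:11]=[CH2:14]>>C[CH-:2]/[CH:6]=[CH:12]\[NH+:11]=[CH2:14]`.

Start with the first reaction. What goes in? One open chain, `C/[CH:10]=[CH:9]\[C:8](O)=[C:13](\N)O`, with two carbon-carbon double bonds next to each other. At one end a methyl group sits on C10, and C10 is doubly bonded to C9. C9 is joined by a single bond to C8, which bears a hydroxyl group. C8 is doubly bonded to C13, the other end of the diene, and C13 bears an amino group and a further hydroxyl group. Count the bonds to hydrogen while you are there: three in the methyl group, one on C10, one on C9, one in each of the two hydroxyl groups, two in the amino group, nine altogether.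

Now read across the arrow. The two ends of the chain meet: C13-C10 forms, the one new bond of the drawing. The double bonds move along. C13-C8 drops to a single bond, C9-C10 drops to a single bond, and C8-C9 rises to a double bond. Every atom of the chain is still there at the end. The product `C[C@H:10]1[CH:9]=[C:8](O)[C@:13]1(N)O` is a ring of four carbon atoms, C10, C9, C8 and C13, with one double bond inside it. The methyl group, the amino group and both hydroxyl groups stay each on its old carbon. C10 and C13 now have four single bonds each, and both are drawn as stereocentres. At the saddle point the reacting atoms form a ring of four atoms.

Each barrier is counted from the minimum at the reactant end of the path; all stand at ωB97M-V/def2-TZVP on geometries from B3LYP-D3(BJ)/def2-SVP in the gas phase. Zero-point and thermal terms come from a frequency calculation at B3LYP-D3(BJ)/def2-SVP, at 298.15 K. For the first reaction, in kcal/mol: 46.7 in electronic energy, 45.3 with zero-point energy, 45.0 as an enthalpy, 45.8 as a free energy (harmonic, 1 atm), 45.7 as a free energy (low modes after Grimme, 1 M).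

The second reaction starts from one open chain too, `C[CH2:2]/[CH:6]=[CH:12]\[N:11]=[CH2:14]`, and this one holds nitrogen inside the chain. Read it from the left. A methyl group sits on C2, a saturated carbon that carries H2 and one further hydrogen. C2 is singly bonded to C6, C6 is doubly bonded to C12, C12 is singly bonded to N11, and N11 is doubly bonded to C14, a methylene end. There is no hydroxyl group and no amino group here; carbon, hydrogen and one nitrogen are all you have. The bonds to hydrogen are three in the methyl group, two on C2, one on C6, one on C12 and two on C14, nine again.

The change is a move of one atom. C2-H2 breaks and N11-H2 forms. H2 ends on the nitrogen. The product `C[CH-:2]/[CH:6]=[CH:12]\[NH+:11]=[CH2:14]` is still an open chain, and its two double bonds are drawn in the same places. What is new is a pair of formal charges, negative on C2, which has given up H2, and positive on N11, which has taken it. No ring appears, and no carbon-carbon bond is made.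

From electronic energy to free energy, the second reaction's barrier in kcal/mol reads 49.3 (electronic energy), 45.8 (zero-point energy added), 45.5 (enthalpy), 46.5 (free energy, harmonic, 1 atm), 46.2 (free energy, low modes after Grimme, 1 M).

Each drawing has one molecule on the left of its arrow. Moving the standard state from 1 atm to 1 M leaves both free-energy barriers as they are: in each reaction one species goes in and one saddle point comes out. Apart from the standard state, the last step moves the first reaction's barrier by -0.1 and the second's by -0.3 kcal/mol: the low modes' treatment after Grimme.

Now hold the two drawings next to each other. Both are changes inside a single open chain of two neighbouring double bonds with a methyl group at one end, and each chain has a carbon-carbon double bond drawn cis. They part in much else. The one chain is all carbon and bears three groups with oxygen or nitrogen; the other has its nitrogen in the chain itself. The one makes a carbon-carbon bond and ends as a ring of four atoms with no formal charge; the other passes a hydrogen from carbon to nitrogen and ends as an open chain with two formal charges. In the ring closure three drawn bonds change between single and double; in the hydrogen shift the double bonds are drawn unmoved. Of the things you can tick off, in the second reaction a hydrogen is among the atoms whose bonds form or break, in the first reaction none is; both start from one molecule and end as one.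

For the diene that closes its ring, -1.4 kcal/mol is the first reaction's zero-point step; the 2,894 reactions from one molecule with no hydrogen among the atoms whose bonds form or break, whose changing bonds close a ring of four, have a median of -1.9, with the first tenth at -3.3 and the last at -0.8 kcal/mol: it lies between the two tenths. The shift of H2 has its own company: among the 624 reactions from one molecule, where a hydrogen goes from carbon to nitrogen, the zero-point step has a median of -3.9 and its first and last tenth at -4.9 and -3.1 kcal/mol: the second reaction's, -3.5 kcal/mol, lies between these two tenths. Computed for the hydrogen shift and the ring closure in turn, adding zero-point energy moves the second reaction's barrier by -3.5 and the first reaction's by -1.4 kcal/mol: the second reaction's step is the lower by 2.1 kcal/mol. You counted nine bonds to hydrogen in each starting molecule, and the first reaction has nine modes above 2,500 cm-1 in the reactant and nine at the saddle point; the second has nine and eight; in both the first count equals the number of bonds to hydrogen atoms. C2-H2 is the bond to hydrogen that breaks, and in the calculation the modes above 2,500 cm-1 move the first reaction's barrier by -0.1 and the second's by -4.0 kcal/mol: the second reaction's part is the lower by 3.9 kcal/mol; all other modes together move the first's by -1.3 and the second's by +0.5 kcal/mol. Place the ring closure beside the hydrogen shift: as in 79 of 100 pairs of this kind, the reaction with a hydrogen among the atoms whose bonds form or break has the lower zero-point step. The modes above 2,500 cm-1 are the stretches of the bonds to hydrogen; in the second reaction the hydrogen whose bond breaks has no such stretch at the saddle point, and that stretch's zero-point energy comes off the barrier. Back at the two drawings, ring closure and hydrogen shift, in electronic energy the second reaction's barrier is the higher by 2.6 kcal/mol; in free energy (low modes after Grimme, 1 M) the two lie within 1.0 kcal/mol of each other: the gap has closed to within that mark.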